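Take the two reactants as you find them on the board, `COC(=O)[C:9](S(C)(=O)=O)=[N+:4]=[N-:7]` and `c1coc(C[C:2]#[CH:8])n1`. What sits on the reacting atoms? C9, the diazo carbon, carries a methyl ester group and a methylsulfonyl group, and it has no hydrogen. Its neighbour N4 bears the formal plus charge as drawn, and the end nitrogen N7 bears the formal minus charge. In the alkyne, C8 is the terminal carbon with one hydrogen, and C2 carries a methylene group joined to an oxazole ring, at the ring carbon between the oxygen and the nitrogen.

Where do you end up? At `COC(=O)[C@@:9]1(S(C)(=O)=O)[N:4]=[N:7][CH:8]=[C:2]1Cc1ncco1`. Count round the new ring and you pass C9, N4, N7, C8 and C2: five atoms, closed by two new bonds. Which end of the alkyne meets which end of the diazo unit? C9 is joined to C2, and N7 is joined to C8. You can see that the carbon with the ester and the sulfonyl group is now bonded to the alkyne carbon with the methylene arm, while the carbon with the hydrogen is bonded to nitrogen. C9 in the product has four different groups on it: the ester group, the methylsulfonyl group, N4 and C2.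

What does the saddle point look like? In the calculation the reacting atoms form a ring of five atoms there, and the ester carbonyl group is s-trans to the C9-N4 bond. How high is that saddle point?

No structure was relaxed in a solvent: each number there rests on single points at the gas-phase geometries and is set against the gas phase; energies are electronic, at B3LYP-D3(BJ)/def2-SVP, the barrier counted from the complex of the two partners; 0.5 kcal/mol or less counts as about the same. The calculation gives this step a barrier of 25.8 kcal/mol in the gas phase. With the conductor-like model, acetonitrile raises the barrier by 0.6 kcal/mol; toluene raises it by 0.3 kcal/mol: the second counts as about the same as in the gas phase. The ester group and the methylsulfonyl group stay on C9 from one side of the arrow to the other. With SMD, acetonitrile leaves the barrier unchanged to the tenth of a kcal/mol; toluene lowers it by 0.4 kcal/mol: both count as about the same as in the gas phase. Between the conductor-like model and SMD the barrier differs most for toluene: by 0.7 kcal/mol, SMD's being the lower. The oxazole ring stays intact as drawn on both sides of the arrow. The charges are IAO charges. The labelled atoms are the diazo carbon C9, its nitrogens N4 and N7, and the alkyne carbons C2 and C8; at them C9-C2 and N7-C8 form, C9-N4 drops to a single bond, and C2-C8 goes from a triple to a double bond. At the transition state the labelled atoms bear 0.23 e less charge, signs aside, than at the reactant end of the path. Of every 100 steps computed alike whose labelled atoms bear over 0.10 e less charge, signs aside, at the transition state, acetonitrile in the conductor-like model lowers the barrier in 31, leaves it about the same in 35 and raises it in 34: this step is one of the 34 with the higher barrier; in SMD acetonitrile leaves this step's barrier about the same.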